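`CC[C@@H]([OH:6])[CH2:3][CH:4]=[O:9]`

Notes to self on the bookkeeping of this step. New bonds: C4-H3 forms, O6-C3 forms, O9-H6 forms. Old bonds: C3-H3 breaks and O6-H6 breaks. The carbonyl bond C4-O9 drops to a single bond.

The labelled reaction is `CC[C@@H]([OH:6])[CH2:3][CH:4]=[O:9]>>CC[C@H]1[O:6][C@@H:3]1[CH2:4][OH:9]`. The reactant `CC[C@@H]([OH:6])[CH2:3][CH:4]=[O:9]` carries a hydroxyl group on the stereocentre next to the ethyl group, then the methylene carbon C3, then the aldehyde carbon C4. In the product `CC[C@H]1[O:6][C@@H:3]1[CH2:4][OH:9]` the oxygen O6 is bonded to C3 as well as to its original carbon, so a three-membered ring of one oxygen and two carbons has closed, and the aldehyde has turned into a hydroxymethyl group. Two hydrogens move: H6 leaves O6 for O9, and H3 goes from C3 to its neighbour C4. At the saddle point the reacting atoms form a ring of six atoms.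

All stationary points, meaning the saddle point and the two minima that the path connects, were optimised at B3LYP-D3(BJ)/def2-SVP; any other level below is a single point on those structures.

Questions for later. How high is the climb for moving two hydrogens and closing the small ring in the same step? How does the value depend on which level does the energy evaluation? What does the dispersion term contribute?

Convention for everything below: barriers are counted from the minimum at the reactant end of the path; unless something else is named they are given in electronic energy, in the gas phase, at B3LYP-D3(BJ)/def2-SVP.

For the climb, the calculation gives the set in a single statement: with the saddle point and the minima on both sides kept as optimised at B3LYP-D3(BJ)/def2-SVP, the barrier in electronic energy above the minimum at the reactant end of the path in the gas phase comes to 75.0 kcal/mol at B3LYP-D3(BJ)/def2-SVP, 75.1 kcal/mol at B3LYP/def2-SVP and 77.9 kcal/mol at ωB97M-V/def2-TZVP.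

Now the energy between the two ends. The geometry's own level yields a 23.5 kcal/mol reaction energy in electronic energy between the minima at the two ends of the path at B3LYP-D3(BJ)/def2-SVP in the gas phase. With the dispersion term left out, I have a 22.6 kcal/mol reaction energy in electronic energy between the minima at the two ends of the path at B3LYP/def2-SVP//B3LYP-D3(BJ)/def2-SVP in the gas phase. The third level returns a 21.4 kcal/mol reaction energy in electronic energy between the minima at the two ends of the path at ωB97M-V/def2-TZVP//B3LYP-D3(BJ)/def2-SVP in the gas phase.

Next, the shifts in the barrier, same functional name to begin with. On the dispersion question, at B3LYP-D3(BJ)/def2-SVP, in electronic energy, the D3(BJ) dispersion term moves the barrier, counted from the minimum at the reactant end of the path, by 0.0 kcal/mol, which counts as about the same.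

Then the change of both functional and basis set: going from B3LYP-D3(BJ)/def2-SVP to ωB97M-V/def2-TZVP//B3LYP-D3(BJ)/def2-SVP, in electronic energy in the gas phase, raises the barrier, counted from the minimum at the reactant end of the path, by 2.9 kcal/mol.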